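`C[CH:7]=[O:6].NO[NH:5][OH:8]`

Six atoms make up the ring at the saddle point: C7, O6, H8, O8, N5 and H5. Around it runs the whole change from `C[CH:7]=[O:6]` and `NO[NH:5][OH:8]` to `CCO` and `NON=O`.

Which bonds change in this ring? C7-H5 forms and H5-N5 breaks. O6-H8 forms and H8-O8 breaks. N5-O8 rises to a double bond, and C7-O6 drops to a single bond. Each molecule keeps the rest of its skeleton as drawn: the methyl carbon stays on C7, and the terminal nitrogen and its oxygen stay on N5.

Where do the geometries come from? The saddle point and the minima on both sides were optimised at B3LYP-D3(BJ)/def2-SVP. The other three levels, B3LYP/def2-SVP, M06-2X/def2-TZVP and ωB97M-V/def2-TZVP, are single points on those geometries.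

That leaves an open question for the energy of this one saddle point. How far does its barrier differ from level to level, and in which direction? Unless something else is named, an energy here is an electronic energy at B3LYP-D3(BJ)/def2-SVP in the gas phase, and a barrier is counted from the separated molecules.

The first level to take up carries the same basis set as the geometry's own. Set against B3LYP-D3(BJ)/def2-SVP, B3LYP/def2-SVP//B3LYP-D3(BJ)/def2-SVP raises the barrier, counted from the separated molecules, by 5.0 kcal/mol, both in electronic energy in the gas phase.

The next level brings another functional and another basis set. Set against B3LYP-D3(BJ)/def2-SVP, M06-2X/def2-TZVP//B3LYP-D3(BJ)/def2-SVP raises the barrier, counted from the separated molecules, by 15.6 kcal/mol, both in electronic energy in the gas phase.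

The last level keeps that second basis set and brings a third functional. Set against B3LYP-D3(BJ)/def2-SVP, ωB97M-V/def2-TZVP//B3LYP-D3(BJ)/def2-SVP raises the barrier, counted from the separated molecules, by 16.5 kcal/mol, both in electronic energy in the gas phase.

What, then, are the barriers themselves? Level by level, the barrier in electronic energy above the separated molecules in the gas phase, always with the saddle point and the minima on both sides as optimised at B3LYP-D3(BJ)/def2-SVP, comes to 16.8 kcal/mol at B3LYP-D3(BJ)/def2-SVP, 21.8 kcal/mol at B3LYP/def2-SVP, 32.4 kcal/mol at M06-2X/def2-TZVP and 33.3 kcal/mol at ωB97M-V/def2-TZVP.

And what separates the two sides of the step, with the saddle point left out of the count? For the geometry's own level, the calculation finds a -9.6 kcal/mol reaction energy in electronic energy between the separate, relaxed molecules of the two sides at B3LYP-D3(BJ)/def2-SVP in the gas phase. Next comes a -9.3 kcal/mol reaction energy in electronic energy between the separate, relaxed molecules of the two sides at B3LYP/def2-SVP//B3LYP-D3(BJ)/def2-SVP in the gas phase. Then comes a -7.2 kcal/mol reaction energy in electronic energy between the separate, relaxed molecules of the two sides at M06-2X/def2-TZVP//B3LYP-D3(BJ)/def2-SVP in the gas phase. The fourth entry is a -8.2 kcal/mol reaction energy in electronic energy between the separate, relaxed molecules of the two sides at ωB97M-V/def2-TZVP//B3LYP-D3(BJ)/def2-SVP in the gas phase.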